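How do I think through this step, `C1CC1[S-:6].COC(OC)[S:7][S:2]C>>C[S:2][S:6]C1CC1.COC(OC)[S-:7]`, and how high is its barrier?

Begin with the frontier orbitals of the two species on the left, and give them names: partner A is `[S-:6]C1CC1`, which bears S6, and partner B is `COC(OC)[S:7][S:2]C`, which bears S2 and S7. For the first of them, the calculation places the HOMO of partner A at -4.9 eV at B3LYP-D3(BJ)/ma-def2-SVP (with p functions on hydrogen) and the LUMO of partner A at 0.5 eV at B3LYP-D3(BJ)/ma-def2-SVP (with p functions on hydrogen). Partner B has the HOMO of partner B at -6.6 eV at B3LYP-D3(BJ)/ma-def2-SVP (with p functions on hydrogen) and the LUMO of partner B at -1.0 eV at B3LYP-D3(BJ)/ma-def2-SVP (with p functions on hydrogen). Two pairings of a filled orbital with an empty one are open here, so which pair lies closer? The gap from the HOMO of partner B to the LUMO of partner A at B3LYP-D3(BJ)/ma-def2-SVP (with p functions on hydrogen), 7.1 eV, is larger than the gap from the HOMO of partner A to the LUMO of partner B at B3LYP-D3(BJ)/ma-def2-SVP (with p functions on hydrogen), 3.9 eV.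

Now turn to what the drawing says about the bonds. As drawn, from left to right, this step is a thiol-disulfide exchange, in which a thiolate attacks one sulfur of a disulfide and the other sulfur leaves as a thiolate. This calculation treats one thiolate anion and one disulfide in a continuum model of the solvent, with no explicit solvent molecule and with no thiol or added base.

Partner A has a three-membered carbon ring. Its sulfur, S6, carries the negative charge. In partner B, S2 bears a methyl group, and S7 bears a carbon with two methoxy groups. S6-S2 forms and S2-S7 breaks. S2 keeps its methyl group throughout, and S7 ends as the anion on the right, still attached to the carbon with the two methoxy groups.

So take the questions one at a time. How long are the two bonds at the transition state? The optimised structure has 2.64 Å for S6-S2 and 2.37 Å for S2-S7 at the transition state, and it shows an angle S6-S2-S7 of 173° at the transition state. For comparison, the two ends of the path contain S2-S7 at 2.09 Å at the reactant end of the path and S6-S2 at 2.10 Å at the product end of the path.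

How far has each bond come? Here a word on terms helps: by bond order is meant the Wiberg bond order in the IAO basis, by charge the IAO charge, at B3LYP-D3(BJ)/ma-def2-SVP (with p functions on hydrogen). The structure carries an S6-S2 bond order of 0.38 at the transition state and an S2-S7 bond order of 0.60. On average the two forming and breaking bonds stand at 39% of their change in bond order, and the transition state is early.

Which partner gives electrons? Follow the two outer sulfurs along the path. S6 starts with a charge of -0.87 e on S6 at the reactant end of the path and reaches a charge of -0.51 e on S6 at the transition state. S7 starts with a charge of -0.09 e on S7 at the reactant end of the path and reaches a charge of -0.35 e on S7 at the transition state. Counted over whole molecules, partner A has given up 0.41 e of charge at the transition state, and partner B has taken up 0.41 e of charge at the transition state.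

Now the energies, with one convention to keep in mind: unless the sentence names something else, read every energy as electronic energy at ωB97M-V/def2-TZVP on geometries from B3LYP-D3(BJ)/ma-def2-SVP (with p functions on hydrogen) in a conductor-like polarizable continuum model of water and every barrier as measured from the complex of the two partners; the geometries were optimised in that medium too. What does it cost to bend each partner into shape? The electronic distortion energy of partner B at B3LYP-D3(BJ)/ma-def2-SVP (with p functions on hydrogen) in a conductor-like polarizable continuum model of water, 12.3 kcal/mol, is larger than that of partner A, 0.1 kcal/mol. Set against that bending stands an electronic interaction energy of -11.9 kcal/mol between the two distorted partners at the transition state at B3LYP-D3(BJ)/ma-def2-SVP (with p functions on hydrogen) in a conductor-like polarizable continuum model of water.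

That leaves your question about the height of the step. The calculation gives a barrier of 10.7 kcal/mol at ωB97M-V/def2-TZVP//B3LYP-D3(BJ)/ma-def2-SVP (with p functions on hydrogen) in a conductor-like polarizable continuum model of water, in electronic energy, above the complex of the two partners. And where does the step end? It closes with a reaction energy of -6.6 kcal/mol at ωB97M-V/def2-TZVP//B3LYP-D3(BJ)/ma-def2-SVP (with p functions on hydrogen) in a conductor-like polarizable continuum model of water, in electronic energy, between the minima at the two ends of the path.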